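The forecaster saw the structures, the bonds that change, the level and the medium, and it saw no number of the calculation. The reaction before it was `CO[C@@:6]1(c2ccco2)[CH:5]=[CH:1][C:4]1=O>>CO/[C:6](c1ccco1)=[CH:5]/[CH:1]=[C:4]=O`. As drawn, from left to right, this step is an electrocyclic ring opening of a cyclobutenone to a vinylketene.

The ring has four atoms: C4, the carbonyl carbon; C1 and C5, joined by the ring double bond; and C6, which bears a methoxy group and a furyl group. As drawn, C4-C6 breaks, C1-C5 drops to a single bond, and both C4-C1 and C5-C6 rise to double bonds. In the product the chain runs from C6 through C5 and C1 to C4, which keeps its oxygen.

The forecaster inferred from the drawn product that the methoxy group would rotate outward during the opening. The forecaster reasoned that this orientation would avoid repulsion with the breaking bond. Its lone pair should also stabilise the developing system. The furyl group would rotate inward at a mild cost, yet it should still conjugate with the forming double bond. The forecaster expected a barrier below that of the bare ring. For the breaking bond, the forecaster expected a stretch past a normal single bond that would stop short of separation. The ketene carbon at one end should add slightly to that stretch. The forecaster assumed a nearly balanced energy change and a breaking bond about midway through its change. It concluded that the transition state would be central.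

Energy is the first question. Barriers are counted from the minimum at the reactant end of the path; unless something else is named they are given in electronic energy, in the gas phase, at ωB97M-V/def2-TZVP//B3LYP-D3(BJ)/def2-SVP. Opening the ring costs a 25.6 kcal/mol barrier in electronic energy above the minimum at the reactant end of the path at ωB97M-V/def2-TZVP//B3LYP-D3(BJ)/def2-SVP in the gas phase. The blind forecast of 25.0 kcal/mol for the barrier in electronic energy above the minimum at the reactant end of the path at ωB97M-V/def2-TZVP//B3LYP-D3(BJ)/def2-SVP in the gas phase came out 0.6 kcal/mol too low, which counts as a hit. Across the step as a whole the calculation has a reaction energy of -6.7 kcal/mol in electronic energy between the minima at the two ends of the path at ωB97M-V/def2-TZVP//B3LYP-D3(BJ)/def2-SVP in the gas phase. At this level, that is more downhill than the nearly balanced energy change the forecaster assumed.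

The geometry of the breaking bond comes next. The optimised structures show a C4-C6 distance of 1.61 Å at the reactant end of the path and a C4-C6 distance of 2.15 Å at the transition state. The forecast of 2.10 Å for C4-C6 came out 0.05 Å too short, which counts as a hit.

Turning to the electron distribution, bond orders are Wiberg bond orders in the IAO basis and charges are IAO charges, at B3LYP-D3(BJ)/def2-SVP. The carbonyl carbon has a charge of 0.35 e on C4 at the reactant end of the path and a charge of 0.36 e on C4 at the transition state. The carbon bearing the methoxy group has a charge of 0.16 e on C6 at the reactant end of the path and a charge of 0.12 e on C6 at the transition state.

The bond that breaks shows a bond order of 0.36 for C4-C6. Along the carbon chain the computed structure has a bond order of 1.30 for C4-C1, a bond order of 1.22 for C5-C6 and a bond order of 1.48 for C1-C5. C4-C6 stands at 61% of its change in bond order. On the position of the saddle along the path, the blind forecast that the transition state would be central does not hold: this is a late transition state.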